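I begin with what the forecaster could see: the structures, the bonds that change, the level and the medium. Every computed number lay hidden from it. I write the step down as drawn: `[N-:9]=[N+:8]=[O:1].CC(=O)c1ccc([C:4]#[C:7]C)cc1>>CC(=O)c1ccc(-[c:4]2[n:9][n:8][o:1][c:7]2C)cc1`. As drawn, from left to right, this step is a 1,3-dipolar cycloaddition of nitrous oxide to an alkyne. Partner A is `[N-:9]=[N+:8]=[O:1]`, which bears O1, N8 and N9, and partner B is `C[C:7]#[C:4]c1ccc(C(C)=O)cc1`, which bears C4 and C7.

I read the drawing. O1 and N9 are the two ends of partner A, and N8 stands between them. C4 carries the aryl ring with its para acetyl group. C7 carries the methyl group. N9-C4 forms. O1-C7 forms. A five-membered ring closes.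

Now I retell the forecast. The forecaster reasoned that partner A would be a very poor dipole. It expected the linear chain to bend substantially, and that bending should cost a lot. It judged that the alkyne would be only weakly polarized. It expected only a modest frontier-orbital match from that. The forecaster reasoned that these costs would all land on the barrier.

The lengths came next in its reasoning. The forecaster reasoned that the nitrogen end would be the more nucleophilic terminus, which is probably mistaken: in nitrous oxide that is usually taken to be the oxygen. On its premise, the forecaster expected the oxygen end to be reluctant to bond. It argued that C4 would be the better site for the nitrogen. The forecaster concluded that N9-C4 should be clearly further along than O1-C7. It pictured both bonds as still distant from their final lengths.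

One call remained, the position of the saddle point. The forecaster expected a strongly exothermic step to push the saddle toward the reactants. It weighed that push and the geometry against the barrier. The forecaster concluded that the transition state would be central.

I turn to the calculation. The path runs in one stage. The saddle point carries a single imaginary frequency of 457i cm-1.

I take the carbon-oxygen contact now. The optimised structure has O1-C7 at 2.16 Å at the transition state. The forecast of 2.30 Å for O1-C7 came out 0.14 Å too long, which counts as a hit.

Then the carbon-nitrogen contact. The same structure has N9-C4 at 2.07 Å. The forecast of 2.15 Å for N9-C4 came out 0.08 Å too long, which counts as a hit.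

I want the finished ring beside these. It has O1-C7 at 1.33 Å at the product end of the path and N9-C4 at 1.38 Å.

How high is the climb? Here energies are given in electronic energy at M06-2X/def2-TZVP//B3LYP-D3(BJ)/def2-SVP in the gas phase and a barrier is counted from the complex of the two partners, unless something else is named. The calculation yields a barrier of 36.2 kcal/mol at M06-2X/def2-TZVP//B3LYP-D3(BJ)/def2-SVP in the gas phase, in electronic energy, above the complex of the two partners. The blind forecast of 27.0 kcal/mol for the barrier in electronic energy above the complex of the two partners at M06-2X/def2-TZVP//B3LYP-D3(BJ)/def2-SVP in the gas phase came out 9.2 kcal/mol too low.

What does the whole step release? In the computed profile I find a reaction energy of -39.1 kcal/mol at M06-2X/def2-TZVP//B3LYP-D3(BJ)/def2-SVP in the gas phase, in electronic energy, between the minima at the two ends of the path.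

How far have the bonds come at the saddle point? For this question, the charges are IAO charges and the bond orders are of Wiberg's kind, in the IAO basis, at B3LYP-D3(BJ)/def2-SVP. The new bonds show an O1-C7 bond order of 0.27 at the transition state and an N9-C4 bond order of 0.36. Inside the old frameworks I note an O1-N8 bond order of 1.43, an N8-N9 bond order of 2.13 and a C7-C4 bond order of 2.35. In terms of progress, O1-C7 stands at 22% of its change in bond order, and N9-C4 stands at 29% of its change in bond order. The two forming bonds have made 26% of their change in bond order on average. The same structure has a synchronicity of 0.86 at the transition state. The blind forecast that the transition state would be central does not hold: the saddle point is early.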